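What changes in this step, atom by atom, and what can I carry over to a further step of its kind?

Begin with the groups on the drawing, `CC(=O)O[C:3]1=[CH:9][C:5](=O)[C@H:7]1C#N>>CC(=O)O/[C:3]([CH:9]=[C:5]=O)=[CH:7]/C#N`. C3 bears an acetoxy group through its oxygen, C7 bears a cyano group and one hydrogen, C5 is a ketone carbon, and C9 carries one hydrogen.

The step drawn here, read from left to right, is an electrocyclic ring opening of a cyclobutenone to a vinylketene.

The ring on the left has four atoms, C3, C9, C5 and C7, and its carbon-carbon double bond lies between C3 and C9. On the right stands an open chain. C5-C7 breaks, so the ring opens, and no pair of atoms that stood apart on the left is newly bonded. C3-C7 rises to a double bond. C9-C3 drops to a single bond. C5-C9 rises to a double bond, which gives C5 double bonds to both C9 and its oxygen, the ketene end of the chain; C7, with its cyano group, stands at the other end.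

Electronic energies in the gas phase are used throughout; one set of geometries, optimised at B3LYP-D3(BJ)/def2-SVP, serves both levels; by reaction energy is meant the difference between the minima at the two ends of the path.

The reaction energy of this step is -3.6 kcal/mol at M06-2X/def2-TZVP, -1.3 kcal/mol at ωB97M-V/def2-TZVP; the shift is +2.3 kcal/mol.

Over 127 counted steps of this class, shifts run from +2.1 kcal/mol to +3.4 kcal/mol in eight cases of ten, with a median of +2.6 kcal/mol; among those counted, this step lies inside that span.

For a further step in this class, add 2.6 kcal/mol to the value at M06-2X/def2-TZVP, and the result estimates its reaction energy at ωB97M-V/def2-TZVP, with a margin of 0.8 kcal/mol, that span's farthest reach from its median; the margin is on the shift between the two levels alone, not on how accurate either level is.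

This step by the rule: -3.6 kcal/mol plus 2.6 kcal/mol comes to -1.0 kcal/mol; the value computed at ωB97M-V/def2-TZVP is -1.3 kcal/mol; 0.3 kcal/mol apart, inside the margin.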